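`C[Si](C)(C)[N:9]=[N+:5]=[N-:1].O=C[CH:3]=[CH2:7]`

A trimethylsilyl group sits on N9, the nitrogen at one end of the chain N9, N5, N1: the silicon atom carries three methyl groups and is bonded directly to N9. N5, in the middle of the chain, bears the formal positive charge and no substituent, and N1, at the other end, bears the formal negative charge and no substituent either. On the other partner, C3 carries a formyl group and one hydrogen, and C7 is a methylene end with two hydrogens and no other group. The formyl carbon is bonded to C3, and C3 is the sole carbon neighbour of C7. Written out with these labels, the reaction is `C[Si](C)(C)[N:9]=[N+:5]=[N-:1].O=C[CH:3]=[CH2:7]>>C[Si](C)(C)[N:9]1[N:5]=[N:1][CH2:7][C@@H:3]1C=O`. As drawn, from left to right, this step is a 1,3-dipolar cycloaddition of an azide to an alkene.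

Two bonds form between the partners: N9-C3 and N1-C7. The nitrogen that bears silicon thus becomes bonded to the carbon that bears the formyl group, and the unsubstituted nitrogen end becomes bonded to the methylene carbon. As drawn, N9-N5 drops to a single bond and C3-C7 drops to a single bond in the same step. N5-N1 is drawn as a double bond on both sides of the arrow. The formal charges on N5 and N1 are gone in the product, where every atom is neutral as drawn. The silicon-nitrogen bond and the carbon-oxygen double bond of the formyl group are also drawn the same on both sides.

The product holds a five-membered ring of N9, N5, N1, C7 and C3, with three nitrogens in a row and two carbons in a row. N9 now has three neighbours: silicon, N5 and C3. C3 has four different substituents, namely N9, C7, the formyl carbon and a hydrogen, and it is drawn as a stereocentre of one configuration. C7 is a ring methylene between N1 and C3. The trimethylsilyl and formyl groups thus stand on adjacent ring atoms. At the saddle point the reacting atoms form a ring of five atoms.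

How far a bond has come means the share that it has made of its change in Wiberg bond order between the path's two ends; energies are electronic, at B3LYP-D3(BJ)/def2-SVP, in the gas phase, counted from the complex of the two partners. This step's barrier is 20.6 kcal/mol and its reaction energy -10.1 kcal/mol. The saddle point has N9-C3 at 2.11 Å (bond order 0.35) and N1-C7 at 1.99 Å (bond order 0.47). On the mean the two forming bonds have come 42% of their way at the saddle point; the 434 steps of its class computed alike show a median of 35%, eight of ten between 26% and 39%: this step lies over the upper end of that span. Cut in two at their median reaction energy, -21.0 kcal/mol, these steps part so: the more downhill half has its saddle points at a median of 34%, the other half at 37%: in this class the bonds have come less far at the saddle points of the more downhill steps; this step is of the less downhill half. Three classes computed alike, in the order of their median reaction energies, each with that median and with the median of how far the bonds have come at its saddle points: a diimide reduction of an alkyne, 67 steps: -89.5 kcal/mol, 15%; this step's class, 434 steps: -21.0 kcal/mol, 35%; a loss of carbon monoxide from a pyrrole-2,3-dione to an imidoylketene, 49 steps: +39.7 kcal/mol, 75%. A next step of this step's class has 9 points to allow for around the class's median: eight of ten or more of its steps keep within that; less far the more downhill that next step is. At the more reliable ωB97M-V/def2-TZVP the median reaction energy for the loss of carbon monoxide from a pyrrole-2,3-dione to an imidoylketene would be about +31 kcal/mol in place of +39.7 kcal/mol.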